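`COC(=O)[C:3](C#N)=[N+:5]=[N-:8].CC(=O)O[CH:6]=[CH2:4]`

Which bonds have to be made and broken, among C3, N5, N8, C4 and C6, can be read straight off the drawing: `COC(=O)[C:3](C#N)=[N+:5]=[N-:8].CC(=O)O[CH:6]=[CH2:4]>>COC(=O)[C@@:3]1(C#N)[N:5]=[N:8][CH2:4][C@@H:6]1OC(C)=O`. The step drawn here, read from left to right, is a 1,3-dipolar cycloaddition of a diazo compound to an alkene.

Two bonds form: C3-C6 and N8-C4. The drawing shows no bond breaking outright, and every atom of the two starting molecules ends up in one product molecule. C3-N5 drops to a single bond, and C6-C4 drops to a single bond.

On the left, the diazo compound has its carbon, C3, carrying a methyl ester group and a cyano group, with no hydrogen on it. C3 is double-bonded to N5, which carries a formal positive charge, and the end nitrogen, N8, carries a formal negative charge. The second molecule is vinyl acetate. Its C6 carries one hydrogen and the oxygen of the acetate group, and its C4 is the methylene end of the carbon-carbon double bond.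

On the right stands a ring of five atoms, made up of C3, N5, N8, C4 and C6. N5 and N8 are neutral here and joined by a double bond. C4 is a ring methylene between N8 and C6, and the acetate-bearing C6 is bonded directly to C3, the carbon with the ester and cyano groups. C3 and C6 are both stereocentres, each drawn with a defined configuration.

Each reaction energy is taken between the separate, relaxed molecules of the two sides; only the level of the energy changes: the geometries are those of B3LYP-D3(BJ)/def2-SVP; electronic energies in the gas phase are used throughout. This step's reaction energy is -24.6 kcal/mol at M06-2X/def2-TZVP and -29.5 kcal/mol at ωB97M-V/def2-TZVP: the reaction energy shifts by -4.9 kcal/mol. Within the class, over 719 counted steps, the median shift is -4.3 kcal/mol, with eight of ten between -4.9 kcal/mol and -3.6 kcal/mol; this step is among those counted and lies at the lower end of that span. For a further step of this class, the estimate of the reaction energy at ωB97M-V/def2-TZVP is the value at M06-2X/def2-TZVP less 4.3 kcal/mol, with a margin of 0.7 kcal/mol, as far as that span reaches from the median; the margin is on the shift between the two levels alone, not on how accurate either level is. This step by the rule: -24.6 kcal/mol less 4.3 kcal/mol comes to -28.9 kcal/mol, where ωB97M-V/def2-TZVP gives -29.5 kcal/mol, a gap of 0.6 kcal/mol, inside the margin.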